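The trifluoromethyl member: `CC(C)/[CH:1]=[S+:5]/[O-:9].C[C:7](C(F)(F)F)=[CH2:2]>>CC(C)[C@H:1]1[S:5][O:9][CH2:2][C@@:7]1(C)C(F)(F)F`

The ethyl member: `CC(C)/[CH:1]=[S+:5]/[O-:9].CC[C:7](C)=[CH2:2]>>CC[C@:7]1(C)[C@H:1](C(C)C)[S:5][O:9][CH2:2]1`

Each of the two reactions drawn here, read from left to right, is a 1,3-dipolar cycloaddition of a sulfine (a thiocarbonyl oxide) to an alkene.

Both the trifluoromethyl member and the ethyl member start from the same sulfine. Its carbon C1 bears an isopropyl group and a hydrogen and is doubly bonded to S5, which carries a formal positive charge; S5 is also bonded to O9, which carries a formal negative charge. The three atoms C1, S5 and O9 make up the dipole. The partner in each member is an alkene with a terminal methylene carbon, C2, doubly bonded to C7, and C7 bears a methyl group in both. Two bonds form in each reaction: C1-C7 joins the sulfine carbon to the substituted alkene carbon, and O9-C2 joins the sulfine oxygen to the methylene end. No bond breaks in the drawing: C1-S5 drops to a single bond, and C7-C2 drops to a single bond. One group differs, the further substituent on C7: a trifluoromethyl group in the trifluoromethyl member, an ethyl group in the ethyl member. It stands directly on an atom of the new bond C1-C7. Each product is a saturated ring of five atoms, in the sequence C1, S5, O9, C2, C7, with both formal charges gone; C1 keeps the isopropyl group, and C7 holds the methyl group and the varied group.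

The geometries come from B3LYP-D3(BJ)/def2-SVP for both levels; for either member a barrier is the height above the separated molecules; all barriers here are electronic energies in the gas phase; a gap is called only where it is larger than 1.0 kcal/mol. The barriers at B3LYP-D3(BJ)/def2-SVP are 8.6 kcal/mol for the trifluoromethyl member and 12.5 kcal/mol for the ethyl member; between the two lies a gap of 3.9 kcal/mol, the trifluoromethyl member being the lower. For the trifluoromethyl member the barrier at ωB97M-V/def2-TZVP is 21.0 kcal/mol, for the ethyl member it is 24.1 kcal/mol; between the two lies a gap of 3.1 kcal/mol, the trifluoromethyl member being the lower. Set against B3LYP-D3(BJ)/def2-SVP, ωB97M-V/def2-TZVP moves the trifluoromethyl member's barrier by +12.4 kcal/mol and the ethyl member's by +11.6 kcal/mol; the gap between the two, counted as the ethyl member's barrier less the trifluoromethyl member's, changes from +3.9 kcal/mol to +3.1 kcal/mol, by 0.8 kcal/mol. Taking the counted pairs of the class together, 436 pairs of 356 reactions, the sizes of the moves have these medians: 11.6 kcal/mol for a barrier, 0.7 kcal/mol for a gap; for eight of ten gaps the move is 1.1 kcal/mol or less; of the 297 pairs whose gap is called at B3LYP-D3(BJ)/def2-SVP, the order at ωB97M-V/def2-TZVP is the same in 249, the reverse in none and too close to call in 48; this pair is among those counted. Turning to a further pair of the class, what the gap is at B3LYP-D3(BJ)/def2-SVP serves as the estimate at ωB97M-V/def2-TZVP, and eight of ten stay within 1.1 kcal/mol of that; against a gap's 0.7 kcal/mol, a barrier's own median move is 11.6 kcal/mol: twice as much or more; how true either level is lies outside these numbers. With 0.8 kcal/mol, the move of this pair's gap lies within the allowance of 1.1 kcal/mol; the order of the two holds, with the trifluoromethyl member the lower at B3LYP-D3(BJ)/def2-SVP as at ωB97M-V/def2-TZVP.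

How often such an estimate holds was counted on some computed cases of the class; for further cases it may hold less often.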